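Start with the drawing, and with what sits on the atoms that react: `C[S@:3](=[N:6]C(=O)c1ccco1)[CH:9]1CCC[CH2:7]1>>C[S:3][NH:6]C(=O)c1ccco1.C1C[CH:9]=[CH:7]C1`. As drawn, from left to right, this step is a syn elimination of a sulfilimine over five centres, the nitrogen taking the beta hydrogen, giving an alkene and a sulfenamide. What does S3 carry in the reactant? It carries three groups: a methyl group, the ring carbon C9, and N6, joined to sulfur by a double bond. The drawing also gives S3 a defined configuration. And N6? Besides S3 it bears one substituent, an acyl group, and the carbonyl carbon of that group is attached to a furan ring, at the ring carbon next to the ring oxygen. N6 carries no hydrogen in the reactant. Now turn to the carbon side. C9 belongs to a saturated five-membered ring, and it bears one hydrogen besides its bond to S3. C7 is its neighbour in that ring and carries two hydrogens, and H7 is the one you watch. Which bonds change? The H7-C7 bond breaks and the H7-N6 bond forms, and the C9-S3 bond breaks in the same step. What is new in the products? C7-C9 rises to a double bond in cyclopentene, now a molecule of its own. In the other molecule, the link between S3 and N6 is drawn single, and S3 bears the methyl group and N6. Barriers from the reactant at its lowest located minimum, in electronic energy, in the gas phase, on geometries optimised at B3LYP-D3(BJ)/def2-SVP. From B3LYP/def2-SVP to B3LYP-D3(BJ)/def2-SVP this step's barrier goes from 21.2 kcal/mol to 20.8 kcal/mol: by -0.4 kcal/mol. The median move among 95 steps of its class computed alike is 0.0 kcal/mol; the middle eight tenths reach from -0.8 kcal/mol to +0.8 kcal/mol: this step lies inside that span. At 0.0 kcal/mol the class's median move adds little, so the allowance matters most; for a next step computed alike expect the barrier at B3LYP-D3(BJ)/def2-SVP within 0.8 kcal/mol of its barrier at B3LYP/def2-SVP plus the class's median: for eight of ten or more of the counted steps the allowance was enough. Left as they are, this step's two barriers are 0.4 kcal/mol apart; adding the median gives 21.2 kcal/mol and leaves 0.4 kcal/mol: within the allowance. None of the 95 steps counted is this step. On the same geometries the more reliable ωB97M-V/def2-TZVP gives this step a barrier of 32.4 kcal/mol.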